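`O=c1o[cH:9][cH:8][cH:6][cH:2]1.C1CC1[CH:3]=[CH2:1]>>O=C1O[C@@H:9]2[CH:8]=[CH:6][C@H:2]1[C@@H:3](C1CC1)[CH2:1]2`

`O=c1o[cH:9][cH:8][cH:6][cH:2]1.COC(=O)O[CH:3]=[CH2:1]>>COC(=O)O[C@H:3]1[C@@H:2]2C(=O)O[C@@H:9]([CH:8]=[CH:6]2)[CH2:1]1`

One class holds both reactions shown: taken from left to right as drawn, either one is a Diels-Alder reaction of a 2-pyrone with an alkene.

The cyclopropyl member and the methoxycarbonyloxy member share the pyrone on the left-hand side, and each has beside it an alkene with a methylene end, C1, and a substituted carbon, C3. In the pyrone ring, C2 stands next to the carbonyl carbon and C9 next to the ring oxygen, with C6 and C8 between them. Each right-hand side is one bicyclic molecule with a six-membered carbon ring. Two bonds form, C2-C3 and C9-C1. The carbonyl carbon and the ring oxygen now bridge C2 and C9. No bond breaks as drawn. C3-C1, C2-C6 and C8-C9 each drop to a single bond, and C6-C8 rises to a double bond. The changed group sits on C3. In the cyclopropyl member the group is a three-membered carbon ring, joined through one ring carbon. In the methoxycarbonyloxy member it is an oxygen bonded to a carbonyl carbon that bears a methoxy group, and that oxygen is the atom attached to C3. On the left-hand side the group stands on an alkene carbon, an atom of C3-C1. On the right-hand side it stands on a ring carbon, an atom of the new C2-C3 bond, and next to C2 and C1.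

Reaction energies are ranked with their signs, the more negative being the lower, and not ranked at 1.0 kcal/mol or less apart; the four numbers rest on the structures optimised at B3LYP-D3(BJ)/def2-SVP; only the level changes; the reaction energies stay electronic and in the gas phase; either member's reaction energy is a difference between the separate, relaxed molecules of the two sides: right-hand side less left-hand side.

For the reaction energy at B3LYP/def2-SVP the calculation returns -16.8 kcal/mol for the cyclopropyl member and -18.2 kcal/mol for the methoxycarbonyloxy member: the methoxycarbonyloxy member is lower in reaction energy by 1.4 kcal/mol.

At B3LYP-D3(BJ)/def2-SVP the reaction energy of the cyclopropyl member is -25.6 kcal/mol and that of the methoxycarbonyloxy member -26.5 kcal/mol, 0.9 kcal/mol from each other: no lower member is named.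

The difference, the methoxycarbonyloxy member's reaction energy less the cyclopropyl member's, is itself a reaction energy: that of a formal exchange, the methoxycarbonyloxy member's reaction run forwards and the cyclopropyl member's run backwards.

The step from B3LYP/def2-SVP to B3LYP-D3(BJ)/def2-SVP changes the reaction energy of the cyclopropyl member by -8.8 kcal/mol and that of the methoxycarbonyloxy member by -8.3 kcal/mol; with its sign, the difference is -1.4 kcal/mol before and -0.9 kcal/mol after the change, 0.5 kcal/mol apart.

The count for this class covers 178 pairs built from 125 reactions: signs aside, the median is 9.7 kcal/mol for a reaction energy's shift and 0.7 kcal/mol for a difference's change, and 1.2 kcal/mol bounds the change in eight pairs out of ten; for the 131 pairs that can be ranked at B3LYP/def2-SVP, the ranking at B3LYP-D3(BJ)/def2-SVP is the same in 112, reversed in none and too close to call in 19; this pair was itself counted.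

On a further pair from this class, the difference at B3LYP/def2-SVP serves as the estimate at B3LYP-D3(BJ)/def2-SVP, to within 1.2 kcal/mol eight times out of ten; the lower member stays the lower in 112 of 131 pairs that can be ranked; the 0.7 kcal/mol of a difference compares with 9.7 kcal/mol for a reaction energy on its own: at least double; the 1.2 kcal/mol reflects how the differences scatter, not how accurate either level is.

For this pair the rule is off by 0.5 kcal/mol, a miss within the 1.2 kcal/mol that covers eight pairs in ten; the ranking that can be given at B3LYP/def2-SVP, with the methoxycarbonyloxy member lower, is too close to call at B3LYP-D3(BJ)/def2-SVP.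

How often such an estimate holds was counted on some computed cases of the class; for further cases it may hold less often.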